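All three channels begin with the same reactant, `[N:7]#[C:3][CH2:11][C:8]1([OH:5])C[CH2:9]1`: a three-membered carbon ring whose carbinol carbon C8 bears a hydroxyl group and a cyanomethyl arm, C11 bonded to C3 and C3 triply bonded to N7. Every channel involves that arm, and every channel changes what is attached to C11. What differs is the partner that the nitrile nitrogen finds.

In channel 3, drawn as `O[C:8]1([CH2:11][C:3]#[N:7])C[CH2:9]1>>[NH:7]=[C:3]=[CH2:11].O[C:8]1=[CH:9]C1`, a ring hydrogen is the one that changes place. N7-H9 forms, C9-H9 breaks and C8-C11 breaks. In the product side C8-C9 rises to a double bond inside the ring, C3-C11 rises to a double bond, C3-N7 drops from a triple to a double bond, and the arm appears as `C=C=N` beside `OC1=CC1`. The reacting atoms form a ring of six atoms at the transition state.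

Channel 2, `C1C[C:8]1([OH:5])[CH2:11][C:3]#[N:7]>>[NH:7]=[C:3]=[CH2:11].C1C[C:8]1=[O:5]`, takes the hydroxyl hydrogen. N7-H5 forms, O5-H5 breaks and C8-C11 breaks; O5-C8 and C3-C11 rise to double bonds and C3-N7 drops from a triple to a double bond, giving `O=C1CC1` beside the same three-atom fragment. Here too the reacting atoms form a ring of six atoms at the transition state.

Channel 1, `OC1([CH2:11][C:3]#[N:7])CC1>>OC1([CH2:11][N+:7]#[C-:3])CC1`, leaves the ring and the hydroxyl group as they are drawn. C11-N7 forms and C11-C3 breaks, and the product is the single molecule `[C-:3]#[N+:7][CH2:11]C1(O)CC1`, with formal charges on N7 and C3.

How far has each changing bond come at each saddle point, and how high does each saddle point stand? A word on the measure: by bond order is meant the Wiberg bond order in the IAO basis, at B3LYP-D3(BJ)/def2-SVP on the data set's geometries.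

For channel 3, N7-H9 stands at 59% of its change in bond order at the transition state of channel 3, C9-H9 stands at 63% of its change in bond order, and C8-C11 stands at 76% of its change in bond order. As a summary of these shares, the three forming and breaking bonds have made 66% of their change in bond order on average, and the transition state of channel 3 is late. The same saddle point shows a synchronicity of 0.92 at the transition state of channel 3.

For channel 2, N7-H5 stands at 70% of its change in bond order at the transition state of channel 2, O5-H5 stands at 73% of its change in bond order, and C8-C11 stands at 64% of its change in bond order. On the two bonds to the hydrogen, at the transition state of channel 2, O5-H5 and N7-H5 are about equally far along. Overall, the three forming and breaking bonds have made 69% of their change in bond order on average at the transition state of channel 2, and the transition state of channel 2 is late. Its saddle point has a synchronicity of 0.97 at the transition state of channel 2.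

For channel 1, C11-N7 stands at 41% of its change in bond order at the transition state of channel 1, and C11-C3 stands at 52% of its change in bond order. Here the two forming and breaking bonds have made 47% of their change in bond order on average, and the transition state of channel 1 is central. The calculation assigns it a synchronicity of 0.88 at the transition state of channel 1.

Now the energies, with the convention stated once: unless something else is named, an energy here is an electronic energy at ωB97X-D3/def2-TZVP in the gas phase, and a barrier is counted from the reactant as the data set optimised it. The energies at ωB97X-D3/def2-TZVP are those of the data set of Grambow, Pattanaik and Green; the set checked for each saddle point that the motion of the imaginary mode fits the bonds that change and reports no path followed down from any of them; bond orders, charges and any energy named at B3LYP-D3(BJ)/def2-SVP are ours, on the data set's geometries.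

The three barriers are these, in rising order of the barrier in electronic energy at ωB97X-D3/def2-TZVP in the gas phase (above the reactant as the data set optimised it): channel 1, 59.5 kcal/mol; channel 2, 64.3 kcal/mol; channel 3, 89.6 kcal/mol. The reaction energies of the same three channels are also available, in rising order of the reaction energy in electronic energy at ωB97X-D3/def2-TZVP in the gas phase (between the two sides as the data set optimised them): channel 1, 21.0 kcal/mol; channel 2, 43.9 kcal/mol; channel 3, 68.3 kcal/mol.

The verdict needs a caution beside it. Only one in two of the levels tried name the same winner, and the statement below belongs to ωB97X-D3/def2-TZVP in the gas phase. There, channel 1 has the smallest barrier of the channels told here. The series shows a range of 30.1 kcal/mol between the smallest and the largest value of the barrier in electronic energy at ωB97X-D3/def2-TZVP in the gas phase (above the reactant as the data set optimised it) in the series. For the pair on which the caution bears, the barrier in electronic energy at ωB97X-D3/def2-TZVP in the gas phase (above the reactant as the data set optimised it) of channel 2 lies 4.8 kcal/mol above that of channel 1.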